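I start with the drawing: `COC[C:4]1=[CH:2][C@:8](C)([C:1](=O)OC)[CH:5]=[CH:3]1>>COC[C:4]1=[CH:3][C@@H:5]([C:1](=O)OC)[C:8](C)=[CH:2]1`. The ring has five carbons. C8 is its saturated carbon, and it carries a methyl group and the ester group. C1 is the carbonyl carbon of that ester. C5 is a ring neighbour of C8 and carries a hydrogen. C2, the other neighbour, also carries a hydrogen. The methoxymethyl group sits on C4, which is joined to C2 and C3.

Now I compare the two sides. C1-C8 breaks. C1-C5 forms. C8-C2 rises to a double bond, and so does C3-C4. C5-C3 drops to a single bond, and C4-C2 does the same. I commit to that bond bookkeeping and move on.

As drawn, from left to right, this step is a [1,5]-sigmatropic shift of an acyl group around a cyclopentadiene ring.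

What should the barrier look like from the structures alone? The forecaster reasoned that the carbonyl pi system of the migrating carbon could interact with the ring in the transition state. It reasoned that this contact should keep the partial bonds to C8 and C5 reasonably strong. It expected the barrier to be eased by that contact.

What about the two ends? The forecaster reasoned that a methyl group on a ring double bond would give a more substituted alkene. It expected that alkene to be the more stable one. The forecaster judged the ester term neutral between the two sides. It expected a step running downhill.

I need my convention before any number. The level is ωB97M-V/def2-TZVP//B3LYP-D3(BJ)/def2-SVP in the gas phase and the energies are given in electronic energy, unless something else is named; a barrier is counted from the reactant at its lowest located minimum.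

The climb to the saddle point comes out as a 30.1 kcal/mol barrier in electronic energy above the reactant at its lowest located minimum at ωB97M-V/def2-TZVP//B3LYP-D3(BJ)/def2-SVP in the gas phase. The blind forecast of 26.0 kcal/mol for the barrier in electronic energy above the reactant at its lowest located minimum at ωB97M-V/def2-TZVP//B3LYP-D3(BJ)/def2-SVP in the gas phase came out 4.1 kcal/mol too low.

I take that number as my base and go through the kinds of energy one at a time. Next comes a 28.8 kcal/mol barrier in electronic energy with zero-point energy above the reactant at its lowest located minimum at ωB97M-V/def2-TZVP//B3LYP-D3(BJ)/def2-SVP in the gas phase. Going from electronic energy to electronic energy with zero-point energy at B3LYP-D3(BJ)/def2-SVP in the gas phase lowers the barrier, counted from the reactant at its lowest located minimum, by 1.3 kcal/mol.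

Enthalpy is my next stop, and there I have a 28.7 kcal/mol barrier in enthalpy above the reactant at its lowest located minimum at ωB97M-V/def2-TZVP//B3LYP-D3(BJ)/def2-SVP in the gas phase. Going from electronic energy to enthalpy at B3LYP-D3(BJ)/def2-SVP in the gas phase lowers the barrier, counted from the reactant at its lowest located minimum, by 1.4 kcal/mol.

Free energy is the next kind, and the calculation has a 29.4 kcal/mol barrier in free energy (harmonic, 1 atm) above the reactant at its lowest located minimum at ωB97M-V/def2-TZVP//B3LYP-D3(BJ)/def2-SVP in the gas phase. Going from electronic energy to free energy (harmonic, 1 atm) at B3LYP-D3(BJ)/def2-SVP in the gas phase moves the barrier, counted from the reactant at its lowest located minimum, by 0.7 kcal/mol, which counts as about the same.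

The low modes need one definition. In Grimme's treatment, each vibration's entropy lies between that of a harmonic oscillator and that of a free rotor, the softer vibrations sitting nearer the rotor, while zero-point energy and enthalpy stay harmonic. That treatment gives a 29.0 kcal/mol barrier in free energy (low modes after Grimme, 1 atm) above the reactant at its lowest located minimum at ωB97M-V/def2-TZVP//B3LYP-D3(BJ)/def2-SVP in the gas phase.

The standard state is the last item on this list. I write down a 29.4 kcal/mol barrier in free energy (harmonic, 1 M) above the reactant at its lowest located minimum at ωB97M-V/def2-TZVP//B3LYP-D3(BJ)/def2-SVP in the gas phase. Beside it I write a 29.0 kcal/mol barrier in free energy (low modes after Grimme, 1 M) above the reactant at its lowest located minimum at ωB97M-V/def2-TZVP//B3LYP-D3(BJ)/def2-SVP in the gas phase.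

Now the starting point of the count. The minimum at the reactant end of the path is a zero of its own, and from it I read a 30.1 kcal/mol barrier in electronic energy above the minimum at the reactant end of the path at ωB97M-V/def2-TZVP//B3LYP-D3(BJ)/def2-SVP in the gas phase.

Where does the step lead? The path ends with a reaction energy of -3.6 kcal/mol in electronic energy between the minima at the two ends of the path at ωB97M-V/def2-TZVP//B3LYP-D3(BJ)/def2-SVP in the gas phase. The geometry level gives a reaction energy of -4.1 kcal/mol in electronic energy between the minima at the two ends of the path at B3LYP-D3(BJ)/def2-SVP in the gas phase. The separate molecules give a reaction energy of -3.9 kcal/mol in electronic energy between the separate, relaxed molecules of the two sides at ωB97M-V/def2-TZVP//B3LYP-D3(BJ)/def2-SVP in the gas phase. The blind forecast of -4.0 kcal/mol for the reaction energy in electronic energy between the separate, relaxed molecules of the two sides at ωB97M-V/def2-TZVP//B3LYP-D3(BJ)/def2-SVP in the gas phase came out 0.1 kcal/mol too low, which counts as a hit.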